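The bonds to be made and broken are read from the labelled reaction `COc1cccc(/[CH:7]=[CH:4]\[CH2:9][O:1][C:8](C(F)(F)F)=[NH:2])c1>>COc1cccc([C@@H:7]([CH:4]=[CH2:9])[NH:2][C:8](C(F)(F)F)=[O:1])c1`: N2-C7 forms and O1-C9 breaks. The step drawn here, read from left to right, is a [3,3]-sigmatropic rearrangement of an allylic imidate to an amide (the Overman type). The molecule on the left is an imidate. Its C8 carries a trifluoromethyl group, a double bond to N2 and a single bond to O1. N2 bears one hydrogen and has no other substituent. O1 links C8 to C9, a methylene carbon, and C9 is attached to C4. C4 and C7 are the two carbons of an alkene, each with one hydrogen. C7 carries an aryl ring with a methoxy group meta to the point of attachment. As drawn, the aryl ring and C9 stand on the same side of the alkene. The molecule on the right is a trifluoroacetamide. In it, C8-O1 rises to a double bond and N2-C8 drops to a single bond, and N2 keeps its one hydrogen. C9-C4 rises to a double bond and C4-C7 drops to a single bond, which gives a vinyl group with C9 as its methylene end. C7 is a stereocentre in this molecule, drawn with one configuration, and its four substituents are a hydrogen, the aryl ring, N2 and the vinyl group. Each reaction energy is taken between the reactant and the product, each at its lowest located minimum; the comparison is of electronic energies in the gas phase; one set of geometries, optimised at B3LYP-D3(BJ)/def2-SVP, serves both levels. For this step the calculation gives a reaction energy of -13.9 kcal/mol at B3LYP-D3(BJ)/def2-SVP and of -14.3 kcal/mol at ωB97M-V/def2-TZVP: the reaction energy shifts by -0.4 kcal/mol. In this class, with 279 steps counted, the median shift is +2.6 kcal/mol, with eight of ten between +0.6 kcal/mol and +4.7 kcal/mol; this step is among those counted and lies under that span. For a further step in this class, the estimate of the reaction energy at ωB97M-V/def2-TZVP is the value at B3LYP-D3(BJ)/def2-SVP plus 2.6 kcal/mol, usually to within 2.1 kcal/mol, that span's farthest reach from its median; what the margin covers is the shift's spread among the counted steps, not the error of either level. Worked on this step, -13.9 kcal/mol plus 2.6 kcal/mol makes -11.3 kcal/mol, against -14.3 kcal/mol at ωB97M-V/def2-TZVP, a gap of 3.0 kcal/mol, outside the margin.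

How often such an estimate holds was counted on some computed cases of the class; for further cases it may hold less often.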